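`C[c:3]1o[c:8](C)[cH:7][cH:9]1.c1cc(C[CH:2]=[O:4])co1`

Ring first: six atoms, C3, C9, C7, C8, O4 and C2, in the 3-furyl reaction `C[c:3]1o[c:8](C)[cH:7][cH:9]1.c1cc(C[CH:2]=[O:4])co1>>C[C@@:3]12O[C@@:8](C)([CH:7]=[CH:9]1)[O:4][C@H:2]2Cc1ccoc1` and, with the same labels, in the methoxymethyl reaction `C[c:3]1o[c:8](C)[cH:7][cH:9]1.COCC[CH:2]=[O:4]>>COCC[C@@H:2]1[C@@:3]2(C)O[C@:8](C)([CH:7]=[CH:9]2)[O:4]1`. Going round it, C3, C9, C7 and C8 are four carbons of the dimethylfuran `C[c:3]1o[c:8](C)[cH:7][cH:9]1`, while C2 and O4 are the carbon and oxygen of the aldehyde group. Two bonds form: C3-C2 and C8-O4. C2-O4 drops to a single bond. C3-C9 and C7-C8 drop to single bonds, and C9-C7 rises to a double bond. The shape at the transition state is endo in both members.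

Now the change. Both aldehydes have a methylene on C2. On that methylene, one member carries the 3-furyl group and the other the methoxymethyl group. Nothing else differs. C2 gains a bond, the methylene does not, and the group stands one atom removed from C2, with the methylene between them. No atom of either group is among the six. What does a group at that distance do to the barrier? And what, if anything, differs at the transition state?

For the energies, what follows is electronic energy at ωB97M-V/def2-TZVP on geometries from B3LYP-D3(BJ)/def2-SVP in the gas phase, with each barrier counted from the separated molecules, wherever nothing else is named. On the barrier itself, going from the methoxymethyl member to the 3-furyl member lowers the barrier in electronic energy above the separated molecules at ωB97M-V/def2-TZVP//B3LYP-D3(BJ)/def2-SVP in the gas phase by 2.9 kcal/mol, from 22.8 kcal/mol to 19.9 kcal/mol.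

Now each transition state. By bond order is meant the Wiberg bond order in the IAO basis, by charge the IAO charge, at B3LYP-D3(BJ)/def2-SVP. C2 is the ring atom next to the methylene. The bond to take up next is C3-C2, then C8-O4, the bond from the aldehyde oxygen. Which of the two has come further in each member? At the transition state of the methoxymethyl member, C3-C2 is further along than C8-O4. For the other member, at the transition state of the 3-furyl member, C8-O4 is less advanced than C3-C2.

Next come the numbers that describe the four atoms of the new bonds and how evenly those bonds change. The two members are about the same in the mean share of their change in bond order that the two forming bonds have made, the charge on C3, the charge on C8, the charge on C2, the charge on O4 and the synchronicity, all at the transition state. Where on the path does the saddle point stand? The transition state is central in both members.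

And where does the step end? In both products, C3 and C8 are joined three ways: through the old ring oxygen, through C2 and O4, and through C9 and C7. The reaction energy in electronic energy between the separate, relaxed molecules of the two sides at ωB97M-V/def2-TZVP//B3LYP-D3(BJ)/def2-SVP in the gas phase for the methoxymethyl member, -1.6 kcal/mol, and that for the 3-furyl member, -2.6 kcal/mol, are about the same. A second pair of barriers for these notes: the barrier in electronic energy above the separated molecules at B3LYP-D3(BJ)/def2-SVP in the gas phase for the 3-furyl member, 18.6 kcal/mol, is lower than that for the methoxymethyl member, 21.9 kcal/mol.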